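`C[C:3](Cl)=[C:2]=O.FC(F)(F)C=[C:9]=[O:7]`

Methyl and chlorine sit on C3 of the ketene `C[C:3](Cl)=[C:2]=O`, and a double bond joins C3 to C2, the central carbon, which carries the ketene oxygen. In the ketene `FC(F)(F)C=[C:9]=[O:7]`, C9 is the central carbon and O7 its oxygen; the carbon next to C9 bears one hydrogen and the trifluoromethyl group. The step as drawn is `C[C:3](Cl)=[C:2]=O.FC(F)(F)C=[C:9]=[O:7]>>C[C@:3]1(Cl)[C:2](=O)[O:7]/[C:9]1=C/C(F)(F)F`. As drawn, from left to right, this step is a [2+2] cycloaddition of two ketenes to a 4-alkylidene beta-lactone (the diketene type). The chlorinated ketene supplies C3 and C2, and the fluorinated ketene supplies C9 and O7. Two bonds form, and each links the two molecules. C3-C9 forms between the carbon bearing methyl and chlorine and the central carbon of the fluorinated ketene. C2-O7 forms between the central carbon of the chlorinated ketene and the oxygen of the fluorinated ketene. Each ketene also contributes one of its two cumulated double bonds to the change: C3-C2 drops to a single bond, and C9-O7 drops to a single bond. The remaining double bonds stand as drawn on both sides, the one from C2 to its oxygen and the one from C9 to the carbon bearing the trifluoromethyl group. No bond to chlorine, fluorine, hydrogen or the methyl group changes. Neither ketene has a stereocentre. The product `C[C@:3]1(Cl)[C:2](=O)[O:7]/[C:9]1=C/C(F)(F)F` has a new four-membered ring made of C3, C2, O7 and C9, with O7 as its one ring oxygen. C3 now bears methyl, chlorine, C2 and C9 and is a stereocentre, and the double bond outside the ring at C9 is drawn with a defined geometry. Counted from the separated molecules: electronic energies, gas phase, geometries from B3LYP-D3(BJ)/def2-SVP throughout. This step's barrier reads 15.2 kcal/mol at B3LYP-D3(BJ)/def2-SVP and 18.7 kcal/mol at B3LYP-D3(BJ)/def2-TZVP, a move by +3.5 kcal/mol. Among the 266 steps of its class computed alike the median move is +2.5 kcal/mol; between +1.2 kcal/mol and +3.4 kcal/mol lie eight of ten: this step lies over the upper end of that span. The barrier at B3LYP-D3(BJ)/def2-SVP with the class's median added came within 1.3 kcal/mol of the barrier at B3LYP-D3(BJ)/def2-TZVP in eight of ten or more of these steps: allow for as much on a next step of the class. On this step itself 15.2 kcal/mol with the median added gives 17.7 kcal/mol, 1.0 kcal/mol from the 18.7 kcal/mol at B3LYP-D3(BJ)/def2-TZVP: within that allowance.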